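The question is which bonds have to be made and broken in `O=[c:1]1[o:6][c:8](-c2ccccc2)[n:7][n:3]1-c1ccc(Br)cc1>>O=[C:1]=[O:6].Brc1ccc([N-:3][N+:7]#[C:8]c2ccccc2)cc1`, and what barrier the calculation gives for that step. Two bonds break, C8-O6 and N3-C1, and no bond forms between atoms that were apart. As drawn, from left to right, this step is a loss of carbon dioxide from a 1,3,4-oxadiazol-2(3H)-one to a nitrile imine.

The reactant is one five-membered ring, its atoms in the order C1, O6, C8, N7, N3, closed by the bond from N3 to C1. C1 is the carbonyl carbon: beyond its ring bonds to O6 and N3, it carries an exocyclic oxygen by a double bond. O6 is the ring oxygen, bonded to C1 and C8 and to nothing else. C8 carries an unsubstituted phenyl group and is bonded to N7 in the ring. N7 bears no substituent and is bonded to N3. N3 carries a phenyl group with a bromine para to the nitrogen. No hydrogen sits on any ring atom. The two breaking bonds share no atom: cutting them divides the ring into a piece of two atoms, C1 and O6, and a piece of three, N3, N7 and C8.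

The piece with C1 and O6 leaves as carbon dioxide, in which C1-O6 rises to a double bond and C1 bears two oxygens and no nitrogen. The other piece is an open chain in which N3 and N7 stay bonded: C8-N7 is drawn as a triple bond, N7 carries a formal positive charge, and N3 carries a formal negative charge.

Barriers from the reactant at its lowest located minimum, in electronic energy, in the gas phase, on geometries optimised at B3LYP-D3(BJ)/def2-SVP. 53.3 kcal/mol at B3LYP-D3(BJ)/def2-SVP, 60.0 kcal/mol at ωB97M-V/def2-TZVP: this step's barrier moves by +6.7 kcal/mol between the two. Of its class 54 steps are computed alike: for them that move has a median of +5.6 kcal/mol, and eight of ten lie between +5.1 kcal/mol and +6.7 kcal/mol: this step lies at the upper edge of that span. In eight of ten or more of these steps the class's median, added to the barrier at B3LYP-D3(BJ)/def2-SVP, gave the barrier at ωB97M-V/def2-TZVP to within 1.1 kcal/mol: on a next step of the class computed alike allow for that much. On this step itself 53.3 kcal/mol with the median added gives 58.9 kcal/mol, 1.1 kcal/mol from the 60.0 kcal/mol at ωB97M-V/def2-TZVP: within that allowance; taken as it is, the barrier at B3LYP-D3(BJ)/def2-SVP misses that at ωB97M-V/def2-TZVP by 6.7 kcal/mol; this step is itself among the 54 steps counted.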